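`C[C:2]1=[C:4](c2cccnc2)[CH2:9][C:1](=[O:6])[CH2:3]1`

The case concerns a ketone with a five-membered ring, and the groups around its reacting atoms can be read straight from the drawing. The carbonyl carbon C1 carries O6 and has two methylene neighbours, C3 and C9. C3 is bonded to C2, which bears a methyl group. C9 is bonded to C4, which bears a pyridine ring, joined through a ring carbon one atom removed from the ring nitrogen. C2 and C4 are linked by the ring double bond, so each methylene carbon stands next to one end of the alkene. The reaction as drawn is `C[C:2]1=[C:4](c2cccnc2)[CH2:9][C:1](=[O:6])[CH2:3]1>>C[C:2]([C:4](c1cccnc1)=[CH2:9])=[CH2:3].[C-:1]#[O+:6]`. As drawn, from left to right, this step is a cheletropic loss of carbon monoxide from a cyclic ketone to a diene.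

The drawn structures state what must change. C9-C1 breaks and C3-C1 breaks, which releases C1 and O6 as carbon monoxide. C9-C4 rises to a double bond, C2-C3 rises to a double bond, C1-O6 rises to a triple bond, and C4-C2 drops to a single bond. The methyl group remains on C2 and the pyridine ring remains on C4. C3 and C9 each hold two hydrogens on both sides of the arrow, and in the diene they are its two terminal carbons.

From these structures the forecaster reasoned that the electrons of the diene to be formed and the lone pair of the departing carbon would pass through a single cyclic transition state. One stage would then be expected, with no intermediate. The forecaster argued that the two breaking bonds would still be inequivalent. It reasoned that pi character developing at a carbon as it loses C1 could spread to the neighbouring alkene carbon and onward into an aryl ring. That sharing was expected to be larger on the C4 side, and C9-C1 should therefore loosen earlier than C3-C1. Both bonds were still expected to be on their way in the same transition state, which should be central. The cost of cutting two ring bonds was expected to dominate the barrier. The methyl and pyridine substituents should lower it a little by stabilizing the diene.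

Following the path calls for two conventions. Unless something else is named, an energy here is an electronic energy at B3LYP-D3(BJ)/def2-SVP in the gas phase, and a barrier is counted from the minimum at the reactant end of the path. The bond orders are of Wiberg's kind, in the IAO basis.

The atoms to watch are C1 and its two methylene neighbours, C3 and C9. 2% into the stretch of the path in which the bonds change, the electronic energy at B3LYP-D3(BJ)/def2-SVP in the gas phase stands at 19.8 kcal/mol above the minimum at the reactant end of the path; C9-C1 is 1.57 Å long (bond order 0.92), C3-C1 is 1.61 Å long (0.90).

Where does the transition state lie? The transition state comes at 52% of the stretch of the path in which the bonds change. On its position along the path, the blind forecast that the transition state would be central holds: judged by how far the bond changes have come, the transition state is central.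

How high is the climb to this saddle point? The calculation finds a barrier in electronic energy above the minimum at the reactant end of the path at B3LYP-D3(BJ)/def2-SVP in the gas phase that comes to 56.1 kcal/mol. Beside it stands a barrier in electronic energy above the minimum at the reactant end of the path at ωB97M-V/def2-TZVP//B3LYP-D3(BJ)/def2-SVP in the gas phase that comes to 57.8 kcal/mol. The blind forecast of 43.0 kcal/mol for the barrier in electronic energy above the minimum at the reactant end of the path at B3LYP-D3(BJ)/def2-SVP in the gas phase came out 13.1 kcal/mol too low.

The next thing to inspect is the pair of breaking bonds at the saddle point, where the departing carbon is still attached to both methylene carbons by partial bonds. 52% into the stretch of the path in which the bonds change, the electronic energy at B3LYP-D3(BJ)/def2-SVP in the gas phase stands at 56.1 kcal/mol above the minimum at the reactant end of the path; C9-C1 is 2.08 Å long (bond order 0.43), C3-C1 is 2.16 Å long (0.39).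

At 52% of that stretch the path is not yet at its end: the energy there lies 25.4 kcal/mol above the minimum at the product end of the path. The calculation gives a 30.7 kcal/mol reaction energy in electronic energy between the minima at the two ends of the path at B3LYP-D3(BJ)/def2-SVP in the gas phase.

Do the two bonds to C1 change together or one after the other? C9-C1 is half changed at 49% of the stretch of the path in which the bonds change, and C3-C1 is half changed at 45% of that stretch. At the transition state, C3-C1 and C9-C1 are about equally far along. The blind forecast that C9-C1 would change before C3-C1 along the path stays open: the calculation does not settle it.

And what is the shape of the whole path? The forecast that the path would run in one stage holds: the path runs in one stage. On the same geometries the more reliable ωB97M-V/def2-TZVP gives this step a reaction energy of +25.7 kcal/mol.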